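`CO/[C:4](=[N:2]/[CH3:7])[CH3:9]`

Let us start with the bonds. C7-H7 breaks and C9-H9 breaks, and between the two departing hydrogens H7-H9 forms, which leaves as `[H][H]`. We write the reactant with its labels, `CO/[C:4](=[N:2]/[CH3:7])[CH3:9]`. N2 carries the methyl carbon C7, and C4 carries the methyl carbon C9 as well as the methoxy group. Each of the two methyl groups gives up one hydrogen.

What happens to the skeleton between them? In the drawn structures C4-N2 drops to a single bond, while N2-C7 rises to a double bond and C4-C9 rises to a double bond. The product is `CO[C:4]([N:2]=[CH2:7])=[CH2:9]`, with a methylene end on either side of the chain that runs from C7 through N2 and C4 to C9.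

Now we count the reacting atoms: H7, C7, N2, C4, C9, H9. At the saddle point these atoms form a ring of six.

Three questions go up on the board. How high is the climb to that saddle point? What does the step cost from one end of the path to the other? And how does each answer move when we keep the structures and change the level of theory?

A word on conventions, so that we read every number the same way: unless something else is named, an energy here is an electronic energy at B3LYP-D3(BJ)/def2-SVP in the gas phase, and a barrier is counted from the minimum at the reactant end of the path.

For the climb, the calculation gives a barrier of 66.5 kcal/mol in electronic energy above the minimum at the reactant end of the path at B3LYP-D3(BJ)/def2-SVP in the gas phase. For the whole step it gives a reaction energy of 48.7 kcal/mol in electronic energy between the minima at the two ends of the path at B3LYP-D3(BJ)/def2-SVP in the gas phase.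

We stay with the same functional and basis set and take away the dispersion term. The calculation then gives a barrier of 68.4 kcal/mol in electronic energy above the minimum at the reactant end of the path at B3LYP/def2-SVP//B3LYP-D3(BJ)/def2-SVP in the gas phase. As for the shift, going from B3LYP-D3(BJ)/def2-SVP to B3LYP/def2-SVP//B3LYP-D3(BJ)/def2-SVP, in electronic energy in the gas phase, raises the barrier, counted from the minimum at the reactant end of the path, by 1.9 kcal/mol. Across the step we find a reaction energy of 48.6 kcal/mol in electronic energy between the minima at the two ends of the path at B3LYP/def2-SVP//B3LYP-D3(BJ)/def2-SVP in the gas phase.

Next we change both the functional and the basis set. Here the calculation gives a barrier of 72.8 kcal/mol in electronic energy above the minimum at the reactant end of the path at M06-2X/def2-TZVP//B3LYP-D3(BJ)/def2-SVP in the gas phase. Across the step it gives a reaction energy of 49.0 kcal/mol in electronic energy between the minima at the two ends of the path at M06-2X/def2-TZVP//B3LYP-D3(BJ)/def2-SVP in the gas phase. As for the shift in the climb, going from B3LYP-D3(BJ)/def2-SVP to M06-2X/def2-TZVP//B3LYP-D3(BJ)/def2-SVP, in electronic energy in the gas phase, raises the barrier, counted from the minimum at the reactant end of the path, by 6.3 kcal/mol.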